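`C[CH2:5][OH:3].FC(F)(F)[C:6](C1OCCO1)=[O:1]>>C[CH:5]=[O:3].FC(F)(F)[C@H:6](C1OCCO1)[OH:1]`

`C[CH2:5][OH:3].CC[C:6](C(F)(F)F)=[O:1]>>C[CH:5]=[O:3].CC[C@H:6](C(F)(F)F)[OH:1]`

As drawn, from left to right, either reaction is an uncatalysed transfer of two hydrogens from an alcohol to a carbonyl group.

The 1,3-dioxolan-2-yl member and the ethyl member share the same alcohol, the same reacting atoms and the same trifluoromethyl group. The alcohol is ethanol, in which C5 bears the hydroxyl oxygen O3 and the hydrogen H5, while O3 bears the hydrogen H3. Its partner in each member is a ketone: the carbonyl carbon C6 is double-bonded to O1 and carries the trifluoromethyl group. Two bonds form, H5-C6 and H3-O1, and two break, H5-C5 and O3-H3. C5-O3 rises to a double bond, and C6-O1 drops to a single bond.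

The one group that is changed stands on C6, an atom that gains a bond. In the 1,3-dioxolan-2-yl member, C6 is joined to the ring carbon that lies between two oxygens. That ring has five atoms, two oxygens and three carbons. In the ethyl member, an ethyl group stands in its place on C6. Ethanol ends as acetaldehyde in both members. Each ketone ends as a secondary alcohol, with the former H5 now on C6 and the former H3 on O1.

No lower barrier is named where the two lie within 1.0 kcal/mol; a barrier means, for both members, the height above the separated molecules; electronic energy and the gas phase hold for every barrier here; each structure is the one optimised at B3LYP-D3(BJ)/def2-SVP, whatever the level of its energy.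

For the 1,3-dioxolan-2-yl member the barrier at B3LYP/def2-SVP is 16.2 kcal/mol, for the ethyl member it is 22.9 kcal/mol: the two lie 6.7 kcal/mol apart, and the 1,3-dioxolan-2-yl member has the lower barrier.

The 1,3-dioxolan-2-yl member comes to a barrier of 10.0 kcal/mol at B3LYP-D3(BJ)/def2-SVP, the ethyl member to one of 17.5 kcal/mol; between the two lies a gap of 7.5 kcal/mol, the 1,3-dioxolan-2-yl member being the lower.

The barriers move by -6.2 kcal/mol for the 1,3-dioxolan-2-yl member and by -5.4 kcal/mol for the ethyl member between B3LYP/def2-SVP and B3LYP-D3(BJ)/def2-SVP; with its sign, as the ethyl member's barrier less the 1,3-dioxolan-2-yl member's, the gap reads +6.7 kcal/mol and then +7.5 kcal/mol: a move of 0.8 kcal/mol.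

With 250 pairs of 226 reactions of this class counted, barriers move by 5.2 kcal/mol in the median, gaps by 0.6 kcal/mol, each taken without its sign; in eight of ten pairs the gap moves by 1.2 kcal/mol at most; 144 of the pairs have a gap that is called at B3LYP/def2-SVP: at B3LYP-D3(BJ)/def2-SVP the order is kept in 111 of these, turned round in none and too close to call in 33; this pair is one of those counted.

Should a further pair of this class come up, the gap at B3LYP/def2-SVP stands for the gap at B3LYP-D3(BJ)/def2-SVP, give or take 1.2 kcal/mol in eight cases of ten; the barriers themselves move at least twice as far: 5.2 kcal/mol in the median against 0.6 kcal/mol; how true either level is lies outside these numbers.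

This pair's own move of the gap, 0.8 kcal/mol, lies within the 1.2 kcal/mol of eight in ten; the 1,3-dioxolan-2-yl member has the lower barrier at B3LYP/def2-SVP and at B3LYP-D3(BJ)/def2-SVP alike: the order holds.

How often such an estimate holds was counted on some computed cases of the class; for further cases it may hold less often.

B3LYP-D3(BJ)/def2-SVP puts the barriers too low: on the same geometries ωB97M-V/def2-TZVP gives 20.1 kcal/mol for the 1,3-dioxolan-2-yl member and 26.6 kcal/mol for the ethyl member.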